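`C[C:9]1=[N+:1]([CH3:8])[C@@H]1[C-:2]=O`

Two bonds carry this step: C8-C2 forms and C8-N1 breaks. The methyl carbon C8 leaves the ring nitrogen N1 and ends on the acyl carbon C2.

What do the drawn structures say about the two ends? In the reactant `C[C:9]1=[N+:1]([CH3:8])[C@@H]1[C-:2]=O`, N1 bears the formal positive charge and sits in a three-membered ring, doubly bonded to C9. C2 bears the formal negative charge and hangs on the ring carbon next to N1. In the product `C[C:9]1=[N:1]C1[C:2](=O)[CH3:8]`, both formal charges are gone, the ring is still there, and C2 is the carbonyl carbon of an acetyl group. The whole reaction is `C[C:9]1=[N+:1]([CH3:8])[C@@H]1[C-:2]=O>>C[C:9]1=[N:1]C1[C:2](=O)[CH3:8]`.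

How high is the saddle point that C8 must cross on its way from N1 to C2? A convention comes before any energy: what follows is electronic energy at B3LYP-D3(BJ)/def2-SVP in the gas phase wherever nothing else is named, with each barrier counted from the minimum at the reactant end of the path. The saddle point and the minima on both sides were optimised there, and the search for the methyl shift ends with a 17.2 kcal/mol barrier in electronic energy above the minimum at the reactant end of the path at B3LYP-D3(BJ)/def2-SVP in the gas phase.

What lies at the other end of the path? The computed answer is a -68.8 kcal/mol reaction energy in electronic energy between the minima at the two ends of the path at B3LYP-D3(BJ)/def2-SVP in the gas phase.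

What does the dispersion term contribute to the climb? With the term left out, a single point on each of the same structures yields a 16.8 kcal/mol barrier in electronic energy above the minimum at the reactant end of the path at B3LYP/def2-SVP//B3LYP-D3(BJ)/def2-SVP in the gas phase. In the comparison, at B3LYP-D3(BJ)/def2-SVP, in electronic energy, the D3(BJ) dispersion term moves the barrier, counted from the minimum at the reactant end of the path, by 0.4 kcal/mol, which counts as about the same. The accompanying value for the whole step is a -69.8 kcal/mol reaction energy in electronic energy between the minima at the two ends of the path at B3LYP/def2-SVP//B3LYP-D3(BJ)/def2-SVP in the gas phase.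

What does the remaining level make of the same structures? For the methyl transfer it returns a 14.7 kcal/mol barrier in electronic energy above the minimum at the reactant end of the path at ωB97M-V/def2-TZVP//B3LYP-D3(BJ)/def2-SVP in the gas phase, and for the step from end to end a -78.7 kcal/mol reaction energy in electronic energy between the minima at the two ends of the path at ωB97M-V/def2-TZVP//B3LYP-D3(BJ)/def2-SVP in the gas phase.

How does that barrier stand against the one at the geometry's own level? Here set against B3LYP-D3(BJ)/def2-SVP, ωB97M-V/def2-TZVP//B3LYP-D3(BJ)/def2-SVP lowers the barrier, counted from the minimum at the reactant end of the path, by 2.6 kcal/mol, both in electronic energy in the gas phase.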